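How do I read the step `O=[C:8]1[CH2:3][CH:9]=[CH:6][CH2:7][O:1]1>>O=[C:8]=[O:1].[CH2:3]=[CH:9][CH:6]=[CH2:7]`, and how far apart do its two sides stand?

C3-C8 and C7-O1 are the two bonds that have to break. The step drawn here, read from left to right, is a retro-hetero-Diels-Alder loss of carbon dioxide from a 3,6-dihydro-2-pyranone to a diene. The left side is one molecule, `O=[C:8]1[CH2:3][CH:9]=[CH:6][CH2:7][O:1]1`, a six-membered cyclic ester. The right side holds two molecules, carbon dioxide, `O=[C:8]=[O:1]`, and butadiene, `[CH2:3]=[CH:9][CH:6]=[CH2:7]`. No bond on the right joins two atoms that stand unbonded on the left. C8, the carbonyl carbon, and O1, the ring oxygen, end up in the carbon dioxide, where O1-C8 rises to a double bond. C3, C9, C6 and C7 make up the butadiene chain: C3-C9 rises to a double bond, C6-C7 rises to a double bond, and C9-C6 drops to a single bond. C3 and C7, each with two hydrogens, are the methylene ends of the butadiene; C9 and C6 each carry one hydrogen, and no substituent stands on any of the four.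

Energies, geometries and harmonic frequencies alike come from B3LYP-D3(BJ)/def2-SVP, gas phase; for both reaction energies the reactant side's energy is taken off the product side's: a difference between the separate, relaxed molecules of the two sides; the class is one in which one molecule becomes two. This step's reaction energy is 1.4 kcal/mol in electronic energy and -2.5 kcal/mol with zero-point energy: a correction of -3.9 kcal/mol. The correction is a change in zero-point energy, the energy that every vibration keeps even at absolute zero: two molecules made from one have fewer vibrations together than the one had. Whatever the class, over 8,144 computed steps in which one molecule becomes two, the largest with 24 non-hydrogen atoms, the correction has a median of -3.8 kcal/mol, and four in five lie between -5.0 kcal/mol and -2.4 kcal/mol; for any such step of a class not counted here: take 3.8 kcal/mol off its electronic reaction energy; margin 1.4 kcal/mol. -3.6 kcal/mol is the median correction of 492 counted steps of this one class; four in five of them lie from -3.9 kcal/mol to -3.3 kcal/mol; the step told here stands at the lower end of that range. The class's rule gives a further step's reaction energy with zero-point energy as its electronic reaction energy less 3.6 kcal/mol, give or take 0.3 kcal/mol, as far as that range reaches from the median; a margin here is on the correction alone, not on the reaction energy's own accuracy. On this step, by the count of molecules alone, 1.4 kcal/mol less 3.8 kcal/mol gives -2.4 kcal/mol, 0.1 kcal/mol from the computed -2.5 kcal/mol: inside the count's margin of 1.4 kcal/mol. The class's rule on this step: 1.4 kcal/mol less 3.6 kcal/mol gives -2.2 kcal/mol, 0.3 kcal/mol from the computed -2.5 kcal/mol, inside the class's margin of 0.3 kcal/mol; of the two the rule by the count of molecules lands nearer.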